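In the step `COC(OC)[C:1]#[N+:6][N-:9]/[C:2](OC)=[N:3]/C>>COC(OC)[c:1]1[n:3](C)[c:2](OC)[n:9][n:6]1`, which bonds have to be made and broken, and between which labelled atoms?

The step drawn here, read from left to right, is a ring closure of an N-imidoyl nitrile imine to a 4H-1,2,4-triazole.

C1-N3 is the one new bond, joining two atoms that stand apart in the reactant, and no bonded pair of atoms comes apart entirely. The remaining changes are changes of drawn multiplicity. C1-N6, a triple bond in the reactant, drops to a double bond. C2-N3, a double bond in the reactant, drops to a single bond. N9-C2, a single bond in the reactant, rises to a double bond.

The reactant is an open chain, neutral overall, with a formal plus charge on N6 and a formal minus charge on N9. The product is a five-membered ring of two carbons and three nitrogens, and it has no formal charges. C1, the carbon end of the new bond, bears a dimethoxymethyl group. N3, the nitrogen end, bears a methyl group and is bonded to three carbons in the product. C2, the carbon that N3 is already attached to in the reactant, bears a methoxy group. N6 and N9 carry no substituent in the drawing, and they stand side by side in the ring.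

The class is one in which one molecule becomes another; each reaction energy is the difference between the reactant and the product, each at its lowest located minimum: what the product side has, less what the reactant side has; the geometries, the harmonic frequencies and the energies all come from one level, B3LYP-D3(BJ)/def2-SVP in the gas phase. In electronic energy the reaction energy is -55.3 kcal/mol, with zero-point energy -53.2 kcal/mol: this step's correction comes to +2.1 kcal/mol. The correction is a change in zero-point energy, the energy that every vibration keeps even at absolute zero: as many molecules leave as entered, and what changes is how stiff the vibrations are. Over 17,607 computed steps of every class in which one molecule becomes another (up to 26 non-hydrogen atoms), the corrections centre on a median of 0.0 kcal/mol, with four in five between -0.9 kcal/mol and +1.9 kcal/mol; a step of an unknown class can go by the rule by the count of molecules: its electronic reaction energy alone, with a margin of 1.9 kcal/mol. +2.4 kcal/mol is the median correction of 65 counted steps of this one class; four in five of them lie from +2.1 kcal/mol to +2.7 kcal/mol; this step lies at the lower end of that range. On a further step of the class the estimate of the reaction energy with zero-point energy is its electronic reaction energy plus 2.4 kcal/mol, with a margin of 0.3 kcal/mol, that range's farthest reach from its median, which covers at least four in five of the counted steps; both margins are on the correction between the two kinds of energy, neither on the level's own error. Here the rule by the count of molecules leaves -55.3 kcal/mol as it stands, and the calculation gives -53.2 kcal/mol: a gap of 2.1 kcal/mol, outside that rule's margin of 1.9 kcal/mol. By the class's median, -55.3 kcal/mol plus 2.4 kcal/mol, the estimate for this step is -52.9 kcal/mol: a gap of 0.3 kcal/mol to the computed -53.2 kcal/mol, inside the class's margin of 0.3 kcal/mol; here the class's rule comes nearer. This step's electronic reaction energy is better taken from ωB97M-V/def2-TZVP, which on the same geometries gives -63.1 kcal/mol.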